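`C=C[N:2]=[N+:4]=[N-:8].c1coc(C[C:7]#[CH:5])n1>>C=C[n:2]1[n:4][n:8][c:7](Cc2ncco2)[cH:5]1`

`C[N:2]=[N+:4]=[N-:8].c1coc(C[C:7]#[CH:5])n1>>C[n:2]1[n:4][n:8][c:7](Cc2ncco2)[cH:5]1`

One class holds both reactions shown: taken from left to right as drawn, either one is a 1,3-dipolar cycloaddition of an azide to an alkyne.

The vinyl member carries a vinyl group on N2 where the methyl member carries a methyl group, and that is the one change between the two. On the left-hand side of each reaction stand two separate molecules: the azide, an open chain of N2, N4 and N8, and the alkyne, whose C5-C7 triple bond has a hydrogen on C5 and is joined at C7 through a methylene to an oxazole ring. On the right-hand side stands one molecule, with a five-membered triazole ring of N2, N4, N8, C7 and C5. Two new bonds close that ring: N2-C5 and N8-C7. No link between atoms is gone, but the triple bond C5-C7 and the double bond N4-N8 of the left-hand side are now ring bonds of the triazole. The changed group sits directly on N2 on both sides: on the left at the end of the azide chain, on the right on a ring nitrogen. N2 is itself an atom whose bonds change, and it takes the new bond N2-C5.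

Either member's reaction energy is a difference between the separate, relaxed molecules of the two sides: right-hand side less left-hand side; lower means more negative or less positive, and a lower member is named only where the two differ by more than 1.0 kcal/mol; at neither level is a structure relaxed again: reactants and products stand as optimised at B3LYP-D3(BJ)/def2-SVP; only the level changes; the reaction energies stay electronic and in the gas phase.

The vinyl member has a reaction energy of -72.0 kcal/mol at M06-2X/def2-TZVP, the methyl member one of -75.0 kcal/mol: a difference of 3.0 kcal/mol, and the methyl member lies lower.

The reaction energies at ωB97M-V/def2-TZVP are -75.2 kcal/mol (the vinyl member) and -78.0 kcal/mol (the methyl member); the two differ by 2.8 kcal/mol, with the methyl member the lower.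

The methyl member's reaction energy less the vinyl member's equals the energy of an exchange on paper, in which the methyl member's reaction runs forwards and the vinyl member's backwards.

The vinyl member's reaction energy shifts by -3.2 kcal/mol between M06-2X/def2-TZVP and ωB97M-V/def2-TZVP; the methyl member's shifts by -3.0 kcal/mol; the difference between the two changes by 0.2 kcal/mol, from -3.0 kcal/mol to -2.8 kcal/mol.

In this class, where 420 pairs of 327 reactions are counted, the median sizes are 3.4 kcal/mol for the shift of a reaction energy and 0.2 kcal/mol for the change of a difference; in eight pairs out of ten the change stays at 0.4 kcal/mol or less; of 291 pairs with a lower member at M06-2X/def2-TZVP, that member is still the lower at ωB97M-V/def2-TZVP in 268, the other one in none, and the call is too close in 23; that count includes this pair.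

If a further pair from the class is to be judged, the difference at ωB97M-V/def2-TZVP can be put equal to the one at M06-2X/def2-TZVP, a rule that is off by 0.4 kcal/mol or less eight times out of ten; the ranking is kept in 268 of 291 ranked pairs; single reaction energies are shifted at least twice as much, 3.4 kcal/mol against 0.2 kcal/mol in the median; whether either level is right in itself, these counts do not say.

Held against that rule, this pair's difference changes by 0.2 kcal/mol, within the rule's 0.4 kcal/mol; at M06-2X/def2-TZVP as at ωB97M-V/def2-TZVP, the lower reaction energy belongs to the methyl member.

How often such an estimate holds was counted on some computed cases of the class; for further cases it may hold less often.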